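Start with what sits on the atoms that react. The diene `[CH2:8]=[CH:5][C:4](=[CH2:3])Br` is an open chain of four carbons, C3, C4, C5 and C8, with a bromine on C4, one of its two inner carbons. The other inner carbon, C5, carries one hydrogen, and C3 and C8 are the two methylene ends. With labels it is `Br[C:4]([CH:5]=[CH2:8])=[CH2:3]`. The partner `[CH2:9]=[C:6](Cl)C=O` is an alkene of two carbons, C6 and C9. C9 is a bare methylene end. C6 carries a chlorine and an aldehyde group and has no hydrogen, so both substituents of this alkene stand on one carbon. With labels it is `O=C[C:6](Cl)=[CH2:9]`.

The whole change is `Br[C:4]([CH:5]=[CH2:8])=[CH2:3].O=C[C:6](Cl)=[CH2:9]>>O=C[C@@:6]1(Cl)[CH2:3][C:4](Br)=[CH:5][CH2:8][CH2:9]1`. Two new carbon-carbon bonds join the molecules: C8-C9 forms between a methylene end of the diene and the methylene end of the alkene, and C3-C6 forms between the other methylene end of the diene and the carbon with the chlorine and the aldehyde group. In the same step, C4-C3, C8-C5 and C9-C6 each drop to a single bond, and C5-C4 rises to a double bond. The reacting atoms form a ring of six atoms at the transition state, on an endo path with the diene s-cis.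

The product `O=C[C@:6]1(Cl)[CH2:9][CH2:8][CH:5]=[C:4](Br)[CH2:3]1` is a cyclohexene. Its ring runs C6, C3, C4, C5, C8, C9 and back to C6, with the double bond between C4 and C5. The bromine stays on C4, now a carbon of the ring double bond. The chlorine and the aldehyde group both stay on C6, now a ring carbon with no hydrogen, drawn with a defined configuration. The methylene C3 stands between the carbon with the bromine and the carbon with the chlorine, and C8 and C9 are two neighbouring methylenes on the other side of the ring.

A card of this reaction's class is counted over 43 reactions that we have computed ourselves, each with a path that joins its two ends; each is, as drawn, a Diels-Alder reaction; all of them are computed here along the path that puts the dienophile's carbonyl, cyano or nitro group endo (under the diene, towards its two inner carbons) and places the carbon that bears it 1,3 to the diene's substituted carbon on the new ring, and pair a 2-substituted open-chain diene with a 1,1-disubstituted alkene. The level is ωB97M-V/def2-TZVP//B3LYP-D3(BJ)/def2-SVP in the gas phase, the energies are electronic, and a barrier counts from the separated molecules. Eight of ten barriers of the card lie between 14.4 kcal/mol and 19.2 kcal/mol; the median is 16.9 kcal/mol. With each member left out in turn, the median of the others misses its barrier by 1.6 kcal/mol on the mean and comes within two kcal/mol for 63% of them. This reaction's own estimate, made without it, is 17.0 kcal/mol. The calculation gives a barrier of 16.4 kcal/mol. This barrier lies inside the span in which eight of ten of the card's barriers lie. The estimate came out 0.6 kcal/mol too high, a miss smaller than the card's mean error of 1.6 kcal/mol. At the saddle point, C8-C9: between 1.98 Å and 2.11 Å in eight of ten of the card's reactions, 2.04 Å by the card's estimate, 2.03 Å in the calculation; C3-C6: between 2.44 Å and 2.68 Å in eight of ten of the card's reactions, 2.54 Å by the card's estimate, 2.61 Å in the calculation. The saddle point is early, judged by how far the bond changes have come.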